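Notes on this one: `C1CC[S:2]C1.CCC[CH2:1][F:4]>>CCC[CH2:1][S+:2]1CCCC1.[F-:4]`. The forecaster pictured the sulfur of the ring reaching C1 from the side opposite F4. As drawn, from left to right, this step is a bimolecular alkylation of a sulfide by an alkyl halide to a sulfonium salt. Partner A is `C1CC[S:2]C1`, which bears S2, and partner B is `CCC[CH2:1][F:4]`, which bears C1 and F4.

Reading the drawing first. Partner A is a five-membered ring with one sulfur and four carbons. Partner B is an unbranched chain of four carbons, with the fluorine on its end carbon. Both are neutral as drawn, and the right side shows a cation and an anion. S2-C1 forms and C1-F4 breaks.

The forecaster reasoned that the neutral sulfur would be a reasonably good attacker and that the unbranched chain should leave C1 open. It reasoned that fluorine would be an exceptionally poor leaving group, with a short and strong bond to carbon. The forecaster argued that a small, hard fluoride would gain little until it was almost detached. The forecaster thought that a soft sulfur paired with a hard fluorine should push the transition state toward the product side. Breaking the bond to fluorine would have to run well ahead of the new bond, and the forecaster concluded that the transition state would be late. The forecaster expected C1-F4 to be clearly stretched at that point. S2-C1 should be inside van der Waals contact and still clearly longer than a covalent bond. The forecaster reasoned that two neutral partners would become an ion pair, with charge building along the path. The forecaster judged that the continuum should help those charges but should not make the step easy. The forecaster expected the barrier to pay for the strength of the carbon-fluorine bond and for creating and separating charge.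

Now the calculation, beginning with the separate molecules and their frontier orbitals. Partner A has the HOMO of partner A at -6.2 eV at B3LYP-D3(BJ)/ma-def2-SVP (with p functions on hydrogen). Partner B has the HOMO of partner B at -8.8 eV at B3LYP-D3(BJ)/ma-def2-SVP (with p functions on hydrogen). The gap from the HOMO of partner A to the LUMO of partner B at B3LYP-D3(BJ)/ma-def2-SVP (with p functions on hydrogen), 6.6 eV, is smaller than the gap from the HOMO of partner B to the LUMO of partner A at B3LYP-D3(BJ)/ma-def2-SVP (with p functions on hydrogen), 9.2 eV.

Next question: what happens to the distances, beginning with the bond that breaks? The calculated path starts with a C1-F4 distance of 1.42 Å at the reactant end of the path, and next comes a C1-F4 distance of 2.03 Å at the transition state. On that distance, the forecast of 1.95 Å for C1-F4 was 0.08 Å too short, which counts as a hit.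

Then the bond that forms. The optimised structure has an S2-C1 distance of 2.37 Å, and the path ends with an S2-C1 distance of 1.84 Å at the product end of the path. The blind forecast of 2.35 Å for S2-C1 at the transition state was 0.02 Å too short, which counts as a hit.

What do the bond orders say about the same point? Charges are IAO charges and bond orders are Wiberg bond orders in the IAO basis, at B3LYP-D3(BJ)/ma-def2-SVP (with p functions on hydrogen). The transition state carries a bond order of 0.48 for S2-C1 at the transition state and a bond order of 0.29 for C1-F4. S2-C1 stands at 50% of its change in bond order, and C1-F4 stands at 67% of its change in bond order. On average the two forming and breaking bonds stand at 58% of their change in bond order. As for where the saddle point sits, the blind forecast that the transition state would be late does not hold: the saddle point is central. Along the path the bonds change in one stage.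

On to the energies, where energies are given in electronic energy at ωB97M-V/def2-TZVP//B3LYP-D3(BJ)/ma-def2-SVP (with p functions on hydrogen) in a conductor-like polarizable continuum model of acetonitrile, unless something else is named, and a barrier is counted from the complex of the two partners; the geometries were optimised in that medium too. The step as a whole carries a reaction energy of 14.7 kcal/mol in electronic energy between the minima at the two ends of the path at ωB97M-V/def2-TZVP//B3LYP-D3(BJ)/ma-def2-SVP (with p functions on hydrogen) in a conductor-like polarizable continuum model of acetonitrile. To get across, the system has to clear a barrier in electronic energy above the complex of the two partners at ωB97M-V/def2-TZVP//B3LYP-D3(BJ)/ma-def2-SVP (with p functions on hydrogen) in a conductor-like polarizable continuum model of acetonitrile that comes to 36.3 kcal/mol. The blind forecast of 33.0 kcal/mol for the barrier in electronic energy above the complex of the two partners at ωB97M-V/def2-TZVP//B3LYP-D3(BJ)/ma-def2-SVP (with p functions on hydrogen) in a conductor-like polarizable continuum model of acetonitrile was 3.3 kcal/mol too low.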